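Let us put the step on the board: `C[SiH:8](C)[C@@H:6]1[CH:9]=[CH:3][CH:2]=[C:7]1Br>>C[SiH:8](C)[C@H:9]1[CH:6]=[C:7](Br)[CH:2]=[CH:3]1`.

The bond to be made is Si8-C9 and the bond to be broken is Si8-C6. The silyl group starts on C6 and ends on C9, and both carbons belong to the same five-membered ring, whose other members are C3, C2 and C7. Now we look at the drawn double bonds. On the left they stand at C9-C3 and C2-C7; on the right they stand at C6-C7 and C3-C2. So C6-C7 rises to a double bond, C3-C2 rises to a double bond, C9-C3 drops to a single bond and C2-C7 drops to a single bond. The bromine stays on C7 on both sides. As drawn, from left to right, this step is a [1,5]-sigmatropic shift of a silyl group around a cyclopentadiene ring.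

The saddle point and the minima on both sides were optimised at B3LYP-D3(BJ)/def2-SVP, and that set of geometries stays fixed; every other level we discuss is a single point on it. Three questions now stand open on the board. What does going from the geometry's own level to each other level do to the barrier? How high is the barrier at each level? And how do the two sides of the step lie at each level? Before we write any energy, we fix the convention: the level is B3LYP-D3(BJ)/def2-SVP in the gas phase and the energies are given in electronic energy, unless something else is named; a barrier is counted from the reactant at its lowest located minimum.

We take the shifts first, one level after another. At B3LYP-D3(BJ)/def2-SVP, in electronic energy, the D3(BJ) dispersion term moves the barrier, counted from the reactant at its lowest located minimum, by 0.0 kcal/mol, which counts as about the same. Next on the board, going from B3LYP-D3(BJ)/def2-SVP to M06-2X/6-31G(d)//B3LYP-D3(BJ)/def2-SVP, in electronic energy in the gas phase, lowers the barrier, counted from the reactant at its lowest located minimum, by 2.6 kcal/mol. The row continues in the calculation: going from B3LYP-D3(BJ)/def2-SVP to M06-2X/def2-TZVP//B3LYP-D3(BJ)/def2-SVP, in electronic energy in the gas phase, lowers the barrier, counted from the reactant at its lowest located minimum, by 2.7 kcal/mol. Then comes a further level: going from B3LYP-D3(BJ)/def2-SVP to PBE0-D3(BJ)/def2-TZVP//B3LYP-D3(BJ)/def2-SVP, in electronic energy in the gas phase, lowers the barrier, counted from the reactant at its lowest located minimum, by 3.1 kcal/mol. For the remaining level, going from B3LYP-D3(BJ)/def2-SVP to ωB97X-D/def2-SVP//B3LYP-D3(BJ)/def2-SVP, in electronic energy in the gas phase, moves the barrier, counted from the reactant at its lowest located minimum, by 0.2 kcal/mol, which counts as about the same.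

With the shifts on the board, we write out the barriers themselves, in the same order of levels. The barrier in electronic energy above the reactant at its lowest located minimum in the gas phase, always with the saddle point and the minima on both sides as optimised at B3LYP-D3(BJ)/def2-SVP, comes to 15.4 kcal/mol at B3LYP-D3(BJ)/def2-SVP, 15.3 kcal/mol at B3LYP/def2-SVP, 12.8 kcal/mol at M06-2X/6-31G(d), 12.6 kcal/mol at M06-2X/def2-TZVP, 12.3 kcal/mol at PBE0-D3(BJ)/def2-TZVP and 15.2 kcal/mol at ωB97X-D/def2-SVP.

Now the third question, the two sides of the step, taken level by level in that order. We start the row with a 1.0 kcal/mol reaction energy in electronic energy between the separate, relaxed molecules of the two sides at B3LYP-D3(BJ)/def2-SVP in the gas phase. Beside it we write a -0.3 kcal/mol reaction energy in electronic energy between the separate, relaxed molecules of the two sides at B3LYP/def2-SVP//B3LYP-D3(BJ)/def2-SVP in the gas phase. The next two entries are a 0.2 kcal/mol reaction energy in electronic energy between the separate, relaxed molecules of the two sides at M06-2X/6-31G(d)//B3LYP-D3(BJ)/def2-SVP in the gas phase and a 0.4 kcal/mol reaction energy in electronic energy between the separate, relaxed molecules of the two sides at M06-2X/def2-TZVP//B3LYP-D3(BJ)/def2-SVP in the gas phase. The row closes with a 0.1 kcal/mol reaction energy in electronic energy between the separate, relaxed molecules of the two sides at PBE0-D3(BJ)/def2-TZVP//B3LYP-D3(BJ)/def2-SVP in the gas phase and a 0.4 kcal/mol reaction energy in electronic energy between the separate, relaxed molecules of the two sides at ωB97X-D/def2-SVP//B3LYP-D3(BJ)/def2-SVP in the gas phase.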